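Let us start with what stands on the board: `F/[CH:4]=[CH:8]/[CH:9]=[CH2:7]` and `C[C:6](C)=[CH:2]C=O`. One molecule has a fluorine on C4, and its chain runs on through C8 and C9 to a methylene end, C7. The other has two methyl groups on C6 and a formyl group on its neighbour C2. The step as drawn is `F/[CH:4]=[CH:8]/[CH:9]=[CH2:7].C[C:6](C)=[CH:2]C=O>>C[C:6]1(C)[CH2:7][CH:9]=[CH:8][C@H:4](F)[C@@H:2]1C=O`. As drawn, from left to right, this step is a Diels-Alder reaction.

We read the changes off the drawing. C7-C6 and C4-C2 are the two new bonds, and they close a ring of six atoms in `C[C:6]1(C)[CH2:7][CH:9]=[CH:8][C@H:4](F)[C@@H:2]1C=O`. C9-C8 rises to a double bond, while C7-C9, C8-C4 and C6-C2 each drop to a single bond. On the ring, the fluorine on C4 and the formyl group on C2 end up on neighbouring carbons, and the two methyl groups stay on C6.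

Our subject is one saddle point. It is endo, with the formyl group as the reference group, and s-cis, and there the reacting atoms form a ring of six atoms. The saddle point and the minima on both sides are optimised at B3LYP-D3(BJ)/def2-SVP, and every other level we look at is a single point on those geometries. How high is the barrier at the geometries' own level, how far down does the product lie, and what do these two numbers come to at the other levels?

The level is B3LYP-D3(BJ)/def2-SVP in the gas phase, the energies are given in electronic energy and a barrier is counted from the separated molecules, unless something else is named. The calculation arrives at a 15.2 kcal/mol barrier at B3LYP-D3(BJ)/def2-SVP in the gas phase, in electronic energy, above the separated molecules. For the step as a whole, we have a reaction energy of -38.0 kcal/mol at B3LYP-D3(BJ)/def2-SVP in the gas phase, in electronic energy, between the separate, relaxed molecules of the two sides.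

Now we hold the functional and change the basis set. The single points give a 15.0 kcal/mol barrier at B3LYP-D3(BJ)/6-31G(d)//B3LYP-D3(BJ)/def2-SVP in the gas phase, in electronic energy, above the separated molecules. The step as a whole comes out with a reaction energy of -38.1 kcal/mol at B3LYP-D3(BJ)/6-31G(d)//B3LYP-D3(BJ)/def2-SVP in the gas phase, in electronic energy, between the separate, relaxed molecules of the two sides. Set against B3LYP-D3(BJ)/def2-SVP, B3LYP-D3(BJ)/6-31G(d)//B3LYP-D3(BJ)/def2-SVP moves the barrier, counted from the separated molecules, by 0.2 kcal/mol: the two values count as about the same; both barriers are in electronic energy in the gas phase.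

Next we change the functional and the basis set at once. What do the single points say now? For the saddle point, we write down a 22.7 kcal/mol barrier at ωB97X-D/def2-TZVP//B3LYP-D3(BJ)/def2-SVP in the gas phase, in electronic energy, above the separated molecules. Beside it goes a reaction energy of -39.1 kcal/mol at ωB97X-D/def2-TZVP//B3LYP-D3(BJ)/def2-SVP in the gas phase, in electronic energy, between the separate, relaxed molecules of the two sides. Set against B3LYP-D3(BJ)/def2-SVP, ωB97X-D/def2-TZVP//B3LYP-D3(BJ)/def2-SVP raises the barrier, counted from the separated molecules, by 7.5 kcal/mol; both barriers are in electronic energy in the gas phase.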